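`C[C:5]1=[CH:9][CH:11]=[C:8](c2ccco2)[CH2:7][CH2:4]1.[CH2:2]=[CH2:6]`

Two bonds to hydrogen have to be made, H7-C2 and H4-C6, and two have to be broken, H7-C7 and C4-H4, in `C[C:5]1=[CH:9][CH:11]=[C:8](c2ccco2)[CH2:7][CH2:4]1.[CH2:2]=[CH2:6]>>C[c:5]1[cH:9][cH:11][c:8](-c2ccco2)[cH:7][cH:4]1.[CH3:2][CH3:6]`. As drawn, from left to right, this step is a transfer of two hydrogens from a dihydroarene to an alkene, drawn as one step. The dihydroarene is a six-membered carbon ring with the double bonds C5-C9 and C11-C8, linked through C9-C11. C4 and C7, neighbours in that ring, are its two saturated carbons, and each carries two hydrogens, of which H4 on C4 and H7 on C7 are the ones that leave. C5, beside C4, bears a methyl group; C8, beside C7, bears a furan ring, joined through the carbon next to the furan oxygen. The other molecule is ethene, with the double bond C2-C6 and two hydrogens on each carbon. H7 passes from C7 to C2, and H4 from C4 to C6. The C2-C6 bond drops to a single bond, giving ethane, in which C2 now bears the former H7 and C6 bears the former H4. The new ring is a benzene ring: C4 and C7 each bear one hydrogen, and C7-C4 gains double-bond character. Gas phase, electronic energies, barriers from the separated molecules; the geometries come from B3LYP-D3(BJ)/def2-SVP. 29.0 kcal/mol at B3LYP/def2-SVP, 23.2 kcal/mol at B3LYP-D3(BJ)/def2-SVP: this step's barrier moves by -5.8 kcal/mol between the two. Computed alike, 50 steps of its class show a median move of -8.2 kcal/mol; the middle eight tenths reach from -11.0 kcal/mol to -5.0 kcal/mol: this step lies inside that span. What carries over to a next step computed alike is the barrier at B3LYP/def2-SVP plus the class's median, with an allowance of 3.2 kcal/mol, as an estimate of the barrier at B3LYP-D3(BJ)/def2-SVP: in the class itself that held for eight of ten or more of the steps. The bare distance between this step's two barriers is 5.8 kcal/mol; the sum with the median, 20.8 kcal/mol, is 2.4 kcal/mol off, within the allowance. The 50 steps counted include this step. This step's barrier is better taken from ωB97M-V/def2-TZVP, which on the same geometries gives 33.8 kcal/mol.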